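Bonds to make in `O=c1o[cH:7][cH:1][cH:9][c:5]1Cl.CC(C)(C)[C:8]#[CH:4]>>CC(C)(C)[C:8]1=[CH:4][C@@:5]2(Cl)C(=O)O[C@@H:7]1[CH:1]=[CH:9]2`: C5-C4 and C7-C8, two new carbon-carbon bonds. The step drawn here, read from left to right, is a Diels-Alder reaction of a 2-pyrone with an alkyne.

The pyrone `O=c1o[cH:7][cH:1][cH:9][c:5]1Cl` is a six-membered ring: the carbonyl carbon, the ring oxygen, then C7, C1, C9 and C5, with C5 bonded back to the carbonyl carbon. Written with localised bonds, its two ring carbon-carbon double bonds are C5-C9 and C1-C7, linked through the single bond C9-C1. The four carbons C5, C9, C1 and C7 are the diene, with C5 and C7 as its ends. C5 bears the chlorine and is bonded to the carbonyl carbon. C7 bears a hydrogen and is bonded to the ring oxygen. C9 and C1 bear a hydrogen each.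

The alkyne `CC(C)(C)[C:8]#[CH:4]` has the triple bond C4-C8. C4 is the terminal carbon and bears a hydrogen; C8 bears the tert-butyl group. The pairing as drawn joins the chlorine-bearing end C5 to the hydrogen-bearing C4, and the oxygen-bound end C7 to the tert-butyl-bearing C8.

C5-C9 drops to a single bond, and C1-C7 drops to a single bond. C9-C1 rises to a double bond. C4-C8 is a double bond in the product, where it was triple in the alkyne.

What is new in the product is a bicycle: C5 and C7 are bridgeheads, linked by three two-atom bridges, namely C4-C8, C9-C1, and the carbonyl carbon with the ring oxygen. C5 now bears four single bonds, one of them to the chlorine.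

Barriers from the separated molecules, in electronic energy, in the gas phase, on geometries optimised at B3LYP-D3(BJ)/def2-SVP. This step's barrier is 29.2 kcal/mol at B3LYP/def2-SVP and 18.2 kcal/mol at B3LYP-D3(BJ)/def2-SVP: it moves by -11.0 kcal/mol. Eight of ten of the 30 steps of its class computed alike show a move between -11.1 kcal/mol and -9.5 kcal/mol, with a median of -10.4 kcal/mol: this step lies inside that span. The barrier at B3LYP/def2-SVP with the class's median added came within 0.9 kcal/mol of the barrier at B3LYP-D3(BJ)/def2-SVP in eight of ten or more of these steps: allow for as much on a next step of the class. On this step itself 29.2 kcal/mol with the median added gives 18.8 kcal/mol, 0.6 kcal/mol from the 18.2 kcal/mol at B3LYP-D3(BJ)/def2-SVP: within that allowance; with nothing added the two barriers lie 11.0 kcal/mol apart; this step is one of the 30 steps counted.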